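We begin at the reactant end of the path, with the two partners as they are drawn on the board. The step reads `[CH:1]#[N+:4][O-:9].O=C1C=C(Cl)C(=O)[CH:3]=[CH:8]1>>O=C1C=C(Cl)C(=O)[C@H:3]2[CH:1]=[N:4][O:9][C@@H:8]12`. The step drawn here, read from left to right, is a 1,3-dipolar cycloaddition of a nitrile oxide to an alkene.

Let us take the smaller molecule, `[CH:1]#[N+:4][O-:9]`, atom by atom. C1 carries one hydrogen and is drawn with a triple bond to N4. N4 carries the formal positive charge and is joined to O9, which carries the formal negative charge. The other partner, `O=C1[CH:8]=[CH:3]C(=O)C(Cl)=C1`, is a six-membered ring of carbon atoms with two carbonyl groups opposite each other. Chlorine stands on one carbon of one ring double bond. The other ring double bond is C3-C8, with one hydrogen on each of its carbons. C8 is joined to one carbonyl carbon and C3 to the other, the one next to the chlorine-bearing carbon.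

Reading across the arrow, two bonds form: C1-C3 and O9-C8. C3-C8 drops to a single bond. C1-N4 is drawn triple on the left and double on the right. A new five-membered ring closes through C1, N4, O9, C8 and C3, and it shares C3-C8 with the six-membered ring. The drawn product carries no formal charge on N4 or O9, and the chlorine-bearing double bond stays as it was.

So much can be read from the drawing; the rest has to come from the calculation. Here the level is B3LYP-D3(BJ)/def2-SVP in the gas phase, energies are told in electronic energy and a barrier is measured from the complex of the two partners, save where something else is named. Bond orders are Wiberg bond orders in the IAO basis and charges are IAO charges.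

We keep our eyes on two pairs of atoms, C1 with C3 and O9 with C8. 26% of the way along the stretch of the path in which the bonds change, the electronic energy at B3LYP-D3(BJ)/def2-SVP in the gas phase lies 12.8 kcal/mol above the complex of the two partners; C1-C3 measures 2.27 Å (bond order 0.20), O9-C8 measures 2.39 Å (0.15).

Where does the transition state lie? The transition state is reached at 36% of the stretch of the path in which the bonds change. How high does it stand? For this saddle point the calculation has a barrier that comes to 13.8 kcal/mol above the complex of the two partners, in electronic energy at B3LYP-D3(BJ)/def2-SVP in the gas phase. Beside it we write a barrier that comes to 16.5 kcal/mol above the complex of the two partners, in electronic energy at ωB97M-V/def2-TZVP//B3LYP-D3(BJ)/def2-SVP in the gas phase. The path runs in one stage. How far have the two forming bonds come at that saddle point? At the transition state the two forming bonds stand, on average, at 29% of their change in bond order; under 40% counts as early and over 60% as late, so it is early; the per cent of the stretch measures something else, the place on the way.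

Now we go back to the same two pairs, C1 with C3 and O9 with C8, on the product side of the transition state. 50% of the way along the stretch of the path in which the bonds change, the electronic energy at B3LYP-D3(BJ)/def2-SVP in the gas phase lies 10.8 kcal/mol above the complex of the two partners; C1-C3 measures 1.94 Å (bond order 0.56), O9-C8 measures 2.21 Å (0.36). From the point at 50% of that stretch the energy has 36.8 kcal/mol yet to fall to the minimum at the product end of the path. The whole step comes with a reaction energy of -26.0 kcal/mol between the minima at the two ends of the path, in electronic energy at B3LYP-D3(BJ)/def2-SVP in the gas phase. B3LYP-D3(BJ)/def2-SVP puts this step's reaction energy too high: on the same geometries ωB97M-V/def2-TZVP gives -35.0 kcal/mol.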